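`FC(F)(F)[C:9]#[N+:8][O-:2].C[C:7](C)=[CH:4]C=O`

Two new bonds have to be made in this step: C9-C7 forms and O2-C4 forms. C9 is the carbon of `FC(F)(F)[C:9]#[N+:8][O-:2]` that carries the trifluoromethyl group, and O2 is the oxygen at the other end of the same three-atom unit. C7 is the alkene carbon of `C[C:7](C)=[CH:4]C=O` that bears the two methyl groups, and C4 is its neighbour, the one attached to the aldehyde group. As drawn, C9-N8 drops to a double bond and C7-C4 drops to a single bond. The product `C[C:7]1(C)[C:9](C(F)(F)F)=[N:8][O:2][C@H:4]1C=O` is a ring of five atoms. At the saddle point the reacting atoms also form a ring of five, and the aldehyde carbonyl group is s-cis to the reacting C7-C4 double bond.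

How high is the climb to that saddle point? And how many different answers does that question have for one and the same structure? A convention comes before any number: barriers are counted from the separated molecules; unless something else is named they are given in electronic energy, in the gas phase, at ωB97M-V/def2-TZVP//B3LYP-D3(BJ)/def2-SVP.

On those terms the saddle point shows a 13.8 kcal/mol barrier in electronic energy above the separated molecules at ωB97M-V/def2-TZVP//B3LYP-D3(BJ)/def2-SVP in the gas phase. That is the bare starting figure, and the kinds of energy come next. With the vibrational ground level included, the result is a 14.9 kcal/mol barrier in electronic energy with zero-point energy above the separated molecules at ωB97M-V/def2-TZVP//B3LYP-D3(BJ)/def2-SVP in the gas phase. The thermal step leads to a 14.2 kcal/mol barrier in enthalpy above the separated molecules at ωB97M-V/def2-TZVP//B3LYP-D3(BJ)/def2-SVP in the gas phase. What happens on passing to free energy? There, going from electronic energy to free energy (harmonic, 1 atm) at B3LYP-D3(BJ)/def2-SVP in the gas phase raises the barrier, counted from the separated molecules, by 15.5 kcal/mol. With the soft vibrations handled the other way, the computed value is a 29.3 kcal/mol barrier in free energy (low modes after Grimme, 1 atm) above the separated molecules at ωB97M-V/def2-TZVP//B3LYP-D3(BJ)/def2-SVP in the gas phase.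

A free energy also needs a reference concentration. The standard state for dissolved species takes each of them at a concentration of one mole per litre, whereas the gas convention takes each at a pressure of one atmosphere. On the concentration basis the calculation finds a 27.4 kcal/mol barrier in free energy (low modes after Grimme, 1 M) above the separated molecules at ωB97M-V/def2-TZVP//B3LYP-D3(BJ)/def2-SVP in the gas phase.

Now the method is varied and the geometries are kept. Side by side, the barrier in electronic energy above the separated molecules in the gas phase, always with the saddle point and the minima on both sides as optimised at B3LYP-D3(BJ)/def2-SVP, comes to 8.3 kcal/mol at B3LYP-D3(BJ)/def2-SVP, 14.9 kcal/mol at B3LYP/6-31G(d), 16.4 kcal/mol at M06-2X/def2-TZVP and 13.8 kcal/mol at ωB97M-V/def2-TZVP. Taken one at a time, set against B3LYP-D3(BJ)/def2-SVP, B3LYP/6-31G(d)//B3LYP-D3(BJ)/def2-SVP raises the barrier, counted from the separated molecules, by 6.6 kcal/mol, both in electronic energy in the gas phase. Likewise, set against B3LYP-D3(BJ)/def2-SVP, M06-2X/def2-TZVP//B3LYP-D3(BJ)/def2-SVP raises the barrier, counted from the separated molecules, by 8.1 kcal/mol, both in electronic energy in the gas phase.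

What does a surrounding medium do to the number? For the polar case, going from the gas phase to the SMD (solvation model based on density) continuum model of acetonitrile at B3LYP-D3(BJ)/def2-SVP, in electronic energy, raises the barrier, counted from the separated molecules, by 1.2 kcal/mol. With the other continuum treatment, going from the gas phase to a conductor-like polarizable continuum model of acetonitrile at B3LYP-D3(BJ)/def2-SVP, in electronic energy, raises the barrier, counted from the separated molecules, by 1.4 kcal/mol. For the aromatic solvent, going from the gas phase to the SMD (solvation model based on density) continuum model of toluene at B3LYP-D3(BJ)/def2-SVP, in electronic energy, raises the barrier, counted from the separated molecules, by 1.4 kcal/mol. And finally, going from the gas phase to a conductor-like polarizable continuum model of toluene at B3LYP-D3(BJ)/def2-SVP, in electronic energy, moves the barrier, counted from the separated molecules, by 0.7 kcal/mol, which counts as about the same.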